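On the azide `CC[N:5]=[N+:7]=[N-:2]`, an ethyl group sits on N5, at one end of the nitrogen chain N5, N7, N2. N7 in the middle carries a formal positive charge, and N2 at the open end carries a formal negative charge and has no substituent. On the alkyne `COB(OC)[C:1]#[CH:6]`, C1 carries a boron atom with two methoxy groups, and C6, at the other end of the triple bond, carries a hydrogen. The step as drawn is `CC[N:5]=[N+:7]=[N-:2].COB(OC)[C:1]#[CH:6]>>CC[n:5]1[n:7][n:2][cH:6][c:1]1B(OC)OC`. As drawn, from left to right, this step is a 1,3-dipolar cycloaddition of an azide to an alkyne. Two bonds form: N5-C1, between the ethyl-bearing nitrogen and the boron-bearing carbon, and N2-C6, between the open end of the azide and the hydrogen-bearing carbon. The product `CC[n:5]1[n:7][n:2][cH:6][c:1]1B(OC)OC` holds a new five-membered ring of three nitrogens and two carbons, and it is drawn with no formal charges. The triple bond of the alkyne is gone: C1-C6 is now a ring bond, with the boron group on C1 right beside the ethyl-bearing N5. On geometries from B3LYP-D3(BJ)/def2-SVP throughout: electronic energies in the gas phase, with barriers from the complex of the two partners. At B3LYP-D3(BJ)/def2-SVP this step's barrier is 18.0 kcal/mol, at B3LYP-D3(BJ)/def2-TZVP 20.2 kcal/mol: a move by +2.2 kcal/mol. That move has a median of +1.9 kcal/mol in its class (93 steps computed alike) and runs from +1.3 kcal/mol to +2.4 kcal/mol in eight of ten: this step lies inside that span. Take what B3LYP-D3(BJ)/def2-SVP gives for the barrier of a next step computed alike, add the class's median, and the result estimates the B3LYP-D3(BJ)/def2-TZVP barrier within an allowance of 0.6 kcal/mol: among the steps counted the allowance covered eight of ten or more. By themselves this step's two barriers differ by 2.2 kcal/mol; once the median is added the distance is 0.3 kcal/mol (the sum: 19.9 kcal/mol): within the allowance. The 93 steps counted include this step.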